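In `O=[C:5]=[CH2:9].CC(C)(C(F)(F)F)[C:4]#[CH:6]>>CC(C)(C(F)(F)F)[C:4]1=[CH:6][CH2:9][C:5]1=O` the bonds to be made are C9-C6 and C5-C4, and the bonds to be reduced in order are C9-C5 and C4-C6.

The step drawn here, read from left to right, is a [2+2] cycloaddition of a ketene with an alkyne to a cyclobutenone.

What does the first partner bring? The ketene `[CH2:9]=[C:5]=O` is the parent molecule, a chain of two carbons and an oxygen. C9 is a methylene end with two hydrogens, joined by a double bond to C5. C5 carries no hydrogen, and its second double bond goes to the oxygen.

What does the second partner bring? The alkyne `[CH:6]#[C:4]C(C)(C)C(F)(F)F` has its triple bond between C4 and C6, at the end of the molecule. C6 carries one hydrogen. C4 carries a quaternary carbon, and that carbon bears two methyl groups and a trifluoromethyl group.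

Which atom meets which? The two carbons with hydrogens become neighbours: the methylene end C9 joins C6 in the new bond C9-C6. The two carbons without hydrogens become neighbours as well: C5 joins the substituted alkyne carbon C4 in the new bond C5-C4.

What becomes of the old multiple bonds? C9-C5 drops to a single bond. C4-C6 goes from a triple bond to a double bond. The carbon-oxygen double bond at C5 stands in both drawings.

What is new in the product? In `CC(C)([C:4]1=[CH:6][CH2:9][C:5]1=O)C(F)(F)F` a four-membered ring of carbon atoms has closed, with C5 as its carbonyl carbon and C9 as its methylene. C6 keeps its hydrogen, and C4 keeps its quaternary substituent.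

Electronic energies in the gas phase, barriers from the separated molecules; both levels on geometries from B3LYP-D3(BJ)/def2-SVP. At B3LYP-D3(BJ)/def2-SVP this step's barrier is 22.8 kcal/mol, at B3LYP-D3(BJ)/def2-TZVP 26.6 kcal/mol: a move by +3.8 kcal/mol. In its class, 33 steps computed alike, the same change comes to +2.9 kcal/mol in the median and to between +2.2 kcal/mol and +3.8 kcal/mol in eight of ten: this step lies at the upper edge of that span. Add the class's median to a barrier at B3LYP-D3(BJ)/def2-SVP: in eight of ten or more of these steps the sum lay within 0.9 kcal/mol of the barrier at B3LYP-D3(BJ)/def2-TZVP; on a next step of the class allow for as much. This step's own sum, 25.7 kcal/mol, misses its barrier at B3LYP-D3(BJ)/def2-TZVP by 0.9 kcal/mol: within the allowance; with nothing added the two barriers lie 3.8 kcal/mol apart; this step is one of the 33 steps counted.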